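Which groups sit on or next to the reacting atoms in `O=C[C:2]([CH:4]=[CH2:7])=[CH2:1].N#Cc1cccc([CH:9]=[O:6])c1>>N#Cc1cccc([C@H:9]2[CH2:1][C:2](C=O)=[CH:4][CH2:7][O:6]2)c1`? The diene carries a formyl group on C2. C2 also bears the methylene end C1 and is joined to C4, which bears the methylene end C7. The other partner has an aldehyde group on a benzene ring, with C9 doubly bonded to O6, and a cyano group stands meta to that aldehyde group.

Which bonds must change? C1-C9 forms and C7-O6 forms, and a six-membered ring of C9, C1, C2, C4, C7 and O6 closes. C2-C4 rises to a double bond. C1-C2 drops to a single bond, C4-C7 drops to a single bond, and C9-O6 drops to a single bond. The step drawn here, read from left to right, is a hetero-Diels-Alder reaction of a diene with a heterodienophile.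

How high should the barrier be? The forecaster reasoned that the formyl group would leave the diene electron poor and that the cyano group would make the aldehyde poorer still. It reasoned that no strong pairing of donor and acceptor would arise. The forecaster thought a carbonyl group a reluctant dienophile, so the barrier should exceed that of an all-carbon reaction with a good pairing.

How much energy should the step release? The forecaster reasoned that two pi bonds would be traded for two sigma bonds. It expected less release than in all-carbon versions, since the carbonyl pi bond would be strong.

What does the saddle point cost? Unless something else is named, an energy here is an electronic energy at ωB97M-V/def2-TZVP on geometries from B3LYP-D3(BJ)/def2-SVP in the gas phase and a barrier is counted from the separated molecules. The transition state computed for this step is the exo one. For this saddle point the calculation gives a barrier of 24.9 kcal/mol at ωB97M-V/def2-TZVP//B3LYP-D3(BJ)/def2-SVP in the gas phase, in electronic energy, above the separated molecules. Concerning that height, the blind forecast of 27.0 kcal/mol for the barrier in electronic energy above the separated molecules at ωB97M-V/def2-TZVP//B3LYP-D3(BJ)/def2-SVP in the gas phase lies 2.1 kcal/mol over the calculated value.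

What do the other kinds of energy make of the same saddle point? Zero-point energy brings a barrier of 26.4 kcal/mol at ωB97M-V/def2-TZVP//B3LYP-D3(BJ)/def2-SVP in the gas phase, in electronic energy with zero-point energy, above the separated molecules. Enthalpy brings a barrier of 25.7 kcal/mol at ωB97M-V/def2-TZVP//B3LYP-D3(BJ)/def2-SVP in the gas phase, in enthalpy, above the separated molecules. Free energy comes to a barrier of 39.4 kcal/mol at ωB97M-V/def2-TZVP//B3LYP-D3(BJ)/def2-SVP in the gas phase, in free energy (harmonic, 1 atm), above the separated molecules.

The treatment of low modes after Grimme places each vibration's entropy between that of a harmonic oscillator and that of a free rotor, the softer the vibration the closer to the rotor, while zero-point energy and enthalpy stay harmonic. This treatment yields a barrier of 40.6 kcal/mol at ωB97M-V/def2-TZVP//B3LYP-D3(BJ)/def2-SVP in the gas phase, in free energy (low modes after Grimme, 1 atm), above the separated molecules. Changing the standard state gives a barrier of 37.5 kcal/mol at ωB97M-V/def2-TZVP//B3LYP-D3(BJ)/def2-SVP in the gas phase, in free energy (harmonic, 1 M), above the separated molecules. Grimme's treatment under that standard state gives a barrier of 38.7 kcal/mol at ωB97M-V/def2-TZVP//B3LYP-D3(BJ)/def2-SVP in the gas phase, in free energy (low modes after Grimme, 1 M), above the separated molecules.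

From where is the barrier counted? The two partners also form a complex at the reactant end of the path, and from that minimum the calculation has a barrier of 29.3 kcal/mol at ωB97M-V/def2-TZVP//B3LYP-D3(BJ)/def2-SVP in the gas phase, in electronic energy, above the complex of the two partners. The same minimum serves as the zero for a barrier of 33.9 kcal/mol at ωB97M-V/def2-TZVP//B3LYP-D3(BJ)/def2-SVP in the gas phase, in free energy (harmonic, 1 atm), above the complex of the two partners.

Where does the step lead? The path shows a -25.0 kcal/mol reaction energy at ωB97M-V/def2-TZVP//B3LYP-D3(BJ)/def2-SVP in the gas phase, in electronic energy, between the minima at the two ends of the path. The geometry method shows a -22.0 kcal/mol reaction energy at B3LYP-D3(BJ)/def2-SVP in the gas phase, in electronic energy, between the minima at the two ends of the path. The molecules show a -29.5 kcal/mol reaction energy at ωB97M-V/def2-TZVP//B3LYP-D3(BJ)/def2-SVP in the gas phase, in electronic energy, between the separate, relaxed molecules of the two sides. The blind forecast of -15.0 kcal/mol for the reaction energy in electronic energy between the separate, relaxed molecules of the two sides at ωB97M-V/def2-TZVP//B3LYP-D3(BJ)/def2-SVP in the gas phase lies 14.5 kcal/mol over the calculated value.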